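In `c1ccc([N+:9](=[CH2:1])[O-:7])cc1` the methylene end C1 carries two hydrogens and is doubly bonded to N9. N9 bears the phenyl ring and a formal positive charge, and O7, bonded to N9, bears a formal negative charge. In `COC(=O)C[C:5]#[CH:4]` the triple bond joins C4, which carries one hydrogen, to C5, which carries the side chain: a methylene group leading on to the methyl ester. No group other than hydrogen stands on C4, and the side chain stands on C5 alone.

The two ends C1 and O7 of the one molecule meet the two ends of the triple bond, and that can happen in two ways. The fork lies in one choice: whether C5, the carbon with the side chain, bonds to C1 or to O7. C4 then takes the remaining partner. On the substituted carbon at carbon path, `c1ccc([N+:9](=[CH2:1])[O-:7])cc1.COC(=O)C[C:5]#[CH:4]>>COC(=O)C[C:5]1=[CH:4][O:7][N:9](c2ccccc2)[CH2:1]1`, C1-C5 and O7-C4 form. On the substituted carbon at oxygen path, `c1ccc([N+:9](=[CH2:1])[O-:7])cc1.COC(=O)C[C:5]#[CH:4]>>COC(=O)C[C:5]1=[CH:4][CH2:1][N:9](c2ccccc2)[O:7]1`, C1-C4 and O7-C5 form. Each product holds a ring of five atoms: C1, N9, O7, C4 and C5, linked in a different sequence in each. In both, C1-N9 drops to a single bond, and the triple bond between C4 and C5 is left a double bond. N9 and O7 are neutral as drawn, and the phenyl ring stays on N9.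

Bond orders are Wiberg bond orders in the IAO basis, at B3LYP-D3(BJ)/def2-SVP. In those terms, how far have the new bonds come at each transition state? Begin with the ring that joins C1 to C5: C1-C5 has made 33% of its change in bond order at the transition state of the substituted carbon at carbon path, while O7-C4 has made 28% of its change in bond order. Turn now to the ring that joins C1 to C4: C1-C4 has made 34% of its change in bond order at the transition state of the substituted carbon at oxygen path, while O7-C5 has made 25% of its change in bond order.

The two ring closures have now been followed to their saddle points, and the next question is how high each one stands. Unless something else is named, an energy here is an electronic energy at ωB97M-V/def2-TZVP on geometries from B3LYP-D3(BJ)/def2-SVP in the gas phase and a barrier is counted from the separated molecules. Both paths set out from the same two molecules, and the barrier in electronic energy above the separated molecules at ωB97M-V/def2-TZVP//B3LYP-D3(BJ)/def2-SVP in the gas phase on the substituted carbon at carbon path, 8.1 kcal/mol, and that on the substituted carbon at oxygen path, 7.4 kcal/mol, are about the same. Does the calculation separate the two? The barrier in electronic energy above the separated molecules at ωB97M-V/def2-TZVP//B3LYP-D3(BJ)/def2-SVP in the gas phase of the substituted carbon at oxygen path and that of the substituted carbon at carbon path lie 0.7 kcal/mol apart, which counts as about the same. For the verdict, the substituted carbon at oxygen path and the substituted carbon at carbon path lie too close to name a winner.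

What can be said of the two transition states side by side? Bond progress is one place to look: the mean share of their change in bond order that the two forming bonds have made at the transition state of the substituted carbon at carbon path, 30%, and that at the transition state of the substituted carbon at oxygen path, 30%, are about the same. The balance between the two new bonds is a second question, and the synchronicity speaks to it: the synchronicity at the transition state of the substituted carbon at carbon path, 0.91, is larger than that at the transition state of the substituted carbon at oxygen path, 0.85. Their position along the path is the third: the transition state is early in both paths.

The products differ as well: one ring has O7 on C4, the other has O7 on C5. Between those two rings, the reaction energy in electronic energy between the separate, relaxed molecules of the two sides at ωB97M-V/def2-TZVP//B3LYP-D3(BJ)/def2-SVP in the gas phase on the substituted carbon at carbon path, -54.2 kcal/mol, is higher than that on the substituted carbon at oxygen path, -56.8 kcal/mol. One further pair of numbers belongs to the method that supplied the geometries: the barrier in electronic energy above the separated molecules at B3LYP-D3(BJ)/def2-SVP in the gas phase on the substituted carbon at carbon path, 2.4 kcal/mol, and that on the substituted carbon at oxygen path, 1.5 kcal/mol, are about the same.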